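Bonds to make and break in `C[C:4]#[N+:7][CH-:8]/[C:9](C)=[N:1]/c1cccc(F)c1>>C[c:4]1[n:7][cH:8][c:9](C)[n:1]1-c1cccc(F)c1`: C4-N1 forms, and nothing breaks. The step drawn here, read from left to right, is a ring closure of a C-imidoyl nitrile ylide to an imidazole. The left side is an open chain. C4 carries a methyl group and is drawn triple-bonded to N7, which bears the formal plus charge. N7 is bonded to C8, a carbon with one hydrogen and the formal minus charge. C8 is bonded to C9, which carries the second methyl group and is drawn double-bonded to N1. N1 carries a meta-fluorophenyl group. The right side is a neutral molecule: a five-membered ring bonded to a fluorinated benzene ring. The new bond joins C4 to N1, and the imidazole ring then runs N1, C4, N7, C8, C9 and back to N1. Neither N7 nor C8 carries a formal charge on the right. C4-N7 goes from a drawn triple bond to a ring bond, C9-N1 from a drawn double bond to a ring bond, and C8-C9 from a drawn single bond to a ring bond. On the product side N1 has three bonds to carbon, one of them to the aryl group, and N7 has two, both within the ring. All energies are electronic energies in the gas phase; each reaction energy is taken between the reactant and the product, each at its lowest located minimum; the geometries come from B3LYP-D3(BJ)/def2-SVP and stay the same at both levels. The reaction energy of this step is -60.8 kcal/mol at M06-2X/def2-TZVP, -63.2 kcal/mol at ωB97M-V/def2-TZVP; the shift is -2.4 kcal/mol. Over 43 counted steps of this class, the median shift is -1.8 kcal/mol and eight of ten fall between -2.5 kcal/mol and -1.3 kcal/mol; this step, one of those counted, lies inside that span. As to a further step of the class, its reaction energy at M06-2X/def2-TZVP less 1.8 kcal/mol stands for the one at ωB97M-V/def2-TZVP, with a margin of 0.7 kcal/mol, as far as that span reaches from the median; the margin tells how well the one level can stand in for the other in this class, not how accurate either is. For this step the rule yields -60.8 kcal/mol less 1.8 kcal/mol, that is -62.6 kcal/mol, where ωB97M-V/def2-TZVP gives -63.2 kcal/mol, a gap of 0.6 kcal/mol, inside the margin.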